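`COC(=O)C[C:2]#[N+:4][S-:9].c1csc([CH:5]=[CH2:6])c1`

The question is what exchanging the 2-thienyl group on C5 for a methylthio group does to the barrier and the transition state of this cycloaddition: `COC(=O)C[C:2]#[N+:4][S-:9].c1csc([CH:5]=[CH2:6])c1>>COC(=O)C[C:2]1=[N:4][S:9][CH2:6][C@H:5]1c1cccs1`.

Both members share the molecule `COC(=O)C[C:2]#[N+:4][S-:9]`. In it, C2 is triple-bonded to N4, N4 carries the formal positive charge, S9 carries the formal negative charge, and a methylene links C2 to the methyl ester group. In `c1csc([CH:5]=[CH2:6])c1`, the alkene carbon C5 bears the 2-thienyl ring and C6 is a terminal methylene. In `CS[CH:5]=[CH2:6]`, C5 bears the methylthio group through its sulfur atom, and C6 is again a terminal methylene. The change therefore sits directly on C5, an atom that gains a bond. Two bonds form: C2-C5 and S9-C6. C5-C6 drops to a single bond and C2-N4 to a double bond. Both products, `COC(=O)CC1=NSC[C@H]1c1cccs1` and `COC(=O)CC1=NSC[C@@H]1SC`, contain a five-membered ring.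

The forecaster reasoned that S9 would donate into the empty orbital of the alkene. The forecaster judged that the group on C5 should count by how it handles electron density arriving at that carbon. The forecaster expected the 2-thienyl ring to lower the empty orbital and to spread developing charge over the ring. The forecaster expected the methylthio group to raise both frontier orbitals of the alkene and to work against donation from S9. The forecaster concluded that the 2-thienyl member should have the lower barrier and guessed a size for the gap.

Barriers are counted from the separated molecules; unless something else is named they are given in electronic energy, in the gas phase, at ωB97M-V/def2-TZVP//B3LYP-D3(BJ)/def2-SVP. On the direction of the effect, the blind forecast that the 2-thienyl member would have the lower barrier holds: the barrier in electronic energy above the separated molecules at ωB97M-V/def2-TZVP//B3LYP-D3(BJ)/def2-SVP in the gas phase for the methylthio member, 9.2 kcal/mol, is higher than that for the 2-thienyl member, 4.4 kcal/mol. The blind forecast of 3.0 kcal/mol for the gap by which the 2-thienyl member would lie below the other, both barriers taken in electronic energy above the separated molecules at ωB97M-V/def2-TZVP//B3LYP-D3(BJ)/def2-SVP in the gas phase, came out 1.8 kcal/mol too small, which counts as a hit. From one member to the other, the barrier in electronic energy above the separated molecules at ωB97M-V/def2-TZVP//B3LYP-D3(BJ)/def2-SVP in the gas phase of the 2-thienyl member lies 4.8 kcal/mol below that of the methylthio member.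

The next question is what each transition state looks like. For this comparison, the bond orders are of Wiberg's kind, in the IAO basis, at B3LYP-D3(BJ)/def2-SVP. The transition state is early in both members. The bond to ask about is C2-C5, on the atom that carries the changed group, and then S9-C6, at the other end of the alkene. S9-C6 and C2-C5 are about equally far along at the transition state of the 2-thienyl member. Turning to the second member, at the transition state of the methylthio member, S9-C6 and C2-C5 are about equally far along. Counted bond by bond, the two members are about the same in the mean share of their change in bond order that the two forming bonds have made, the share of its change in bond order that C2-C5 has made, the share of its change in bond order that S9-C6 has made and the synchronicity, all at the transition state.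

The remaining question is where the step ends. For the two products, the reaction energy in electronic energy between the separate, relaxed molecules of the two sides at ωB97M-V/def2-TZVP//B3LYP-D3(BJ)/def2-SVP in the gas phase for the methylthio member, -54.7 kcal/mol, is lower than that for the 2-thienyl member, -52.8 kcal/mol. One comparison of barriers remains: the barrier in electronic energy above the separated molecules at B3LYP-D3(BJ)/def2-SVP in the gas phase for the methylthio member, 3.4 kcal/mol, is higher than that for the 2-thienyl member, -0.3 kcal/mol.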